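`[Pd+:2]<-1<-2([c:3]3cc(c(s3)Cl)/C(=N/O)CSc3ccccc3F)(<-[CH2:4]=[CH2:6]1)<-[P:5](C)(CC[P:1]2(C)C)C`

Next to Pd2 sit the thiophene carbon C3, the ethene carbons C4 and C6, and the phosphorus atoms P1 and P5. The thiophene ring also carries a chlorine and, on the neighbouring carbon, an oxime whose arm runs through a sulfur to a fluorophenyl ring. Here is the step: `[Pd+:2]<-1<-2([c:3]3cc(c(s3)Cl)/C(=N/O)CSc3ccccc3F)(<-[CH2:4]=[CH2:6]1)<-[P:5](C)(CC[P:1]2(C)C)C>>[Pd+:2]<-12<-3(<-[c:3]4(sc(c([cH]43)/C(CSc3ccccc3F)=N/O)Cl)[CH2:6][CH2:4]2)<-[P:1](C)(C)CC[P:5]1(C)C`

What happens here is an insertion of an alkene into a bond between cationic palladium and an aryl carbon. The ligands on Pd2 at the start include bis(dimethylphosphino)ethane. Energies and structures were produced by a neural network potential named OrbMol v2. In the drawing C3-C6 forms while Pd2-C6 breaks, Pd2-C3 loosens, Pd2-C4 becomes a σ bond and C4-C6 drops from a double to a single bond. In the end drawing C4 is still bonded to Pd2 and C6 is bonded to both C3 and C4, which gives a ring through Pd2, C3, C6 and C4. The system carries one positive charge in all, and no counterion was included.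

A few things the drawing leaves open. What stands across the metal from what? At the start C3 stands across Pd2 from P1, at the end C4 from P5, and no rearranged form was calculated. Where does the alkene lie before the step begins? At the start the alkene already lies in the plane of the other ligands, and the cost of turning it from an upright form is not counted. What becomes of the thiophene ring on the metal? The ring that moved stays on Pd2 at the end, side-on through C3 and its neighbour.

Now the shape at the three points. How far does C6 travel toward C3? C3-C6 is 2.72 Å in the reactant form, 2.04 Å in the transition structure and 1.51 Å in the product form. How much does the metal let go along the way? In the reactant form Pd2-C3 is 2.05 Å, at the saddle point 2.11 Å; in the reactant form Pd2-C6 is 2.33 Å, at the saddle point 2.38 Å, in the product form 2.73 Å. What happens at the other ethene carbon? Pd2-C4 is 2.13 Å at the saddle point and 2.07 Å in the product form. And the ethene bond itself? C4-C6 goes from 1.36 Å through 1.42 Å at the transition state to 1.53 Å. Does the angle at the metal tighten on the way up? The angle C3-Pd2-C4 passes from 110° in the reactant form to 90° at the transition state. Do the phosphorus atoms respond? Pd2-P1 runs from 2.34 Å in the reactant form to 2.28 Å at the transition state and to 2.22 Å in the product form. Pd2-P5 is 2.26 Å in the reactant form, 2.30 Å in the transition state and 2.36 Å in the product form.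

OrbMol v2 approximates ωB97M-V/def2-TZVPD, and a small network trained at that level on like steps corrected the electronic energies. What does the climb cost? The measure is gas-phase electronic energy, from the starting minimum, unless noted. The step has a 9.4 kcal/mol barrier in electronic energy. The path started from one initial conformer. The same climb comes to a free energy barrier of 10.1 kcal/mol at 298 K and one atmosphere (Grimme's treatment of low modes). The thermal terms stem from the potential without the correction. Where does the step finish? The step ends 18.5 kcal/mol below its start in electronic energy. In free energy at 298 K, the end minus the start is -17.1 kcal/mol. The product form has a return barrier of 27.9 kcal/mol in electronic energy. Just this one step of the cycle was calculated.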